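Which bonds have to be made and broken in `C[C:7](=[O:1])[N:9](c1ccc(F)cc1)[SiH3:3]>>C/[C:7]([O:1][SiH3:3])=[N:9]\c1ccc(F)cc1`? Read the labels on both sides and you have your answer: Si3-O1 is the new bond, and Si3-N9 is the bond that is lost. As drawn, from left to right, this step is a 1,3-shift of a silyl group from nitrogen to oxygen. What does the reactant look like around these atoms? C7 is the carbonyl carbon: it carries a methyl group, a double bond to O1 and a single bond to N9, so you are looking at an amide. N9 bears three groups: the carbonyl carbon C7, the silyl group through Si3, and a benzene ring. That ring has a fluorine atom para to N9, and neither the ring nor the fluorine takes part in any change you can read off the drawing. Si3 carries three hydrogens, and it keeps all three on both sides. O1, for its part, is bonded to C7 alone in the reactant. Where does the silyl group end up? On O1, the other atom joined to C7. Notice that the silicon leaving N9 and the silicon arriving at O1 are the same atom, and that N9 and O1 share no bond. Two further bonds change with this, and neither of them is broken. C7-O1 drops to a single bond, and N9-C7 rises to a double bond. What do you have in the product, then? A carbon-nitrogen double bond at C7, with O1 now bearing the silyl group and N9 bearing C7 and the benzene ring alone. C7 keeps its methyl group. On geometries from B3LYP-D3(BJ)/def2-SVP throughout: electronic energies in the gas phase, with barriers from the reactant at its lowest located minimum. This step's barrier reads 11.4 kcal/mol at M06-2X/def2-TZVP and 10.9 kcal/mol at ωB97M-V/def2-TZVP, a move by -0.5 kcal/mol. In its class, 105 steps computed alike, the same change comes to -1.3 kcal/mol in the median and to between -1.7 kcal/mol and -0.7 kcal/mol in eight of ten: this step lies over the upper end of that span. In eight of ten or more of these steps the class's median, added to the barrier at M06-2X/def2-TZVP, gave the barrier at ωB97M-V/def2-TZVP to within 0.6 kcal/mol: on a next step of the class computed alike allow for that much. On this step itself 11.4 kcal/mol with the median added gives 10.1 kcal/mol, 0.8 kcal/mol from the 10.9 kcal/mol at ωB97M-V/def2-TZVP: outside that allowance; taken as it is, the barrier at M06-2X/def2-TZVP misses that at ωB97M-V/def2-TZVP by 0.5 kcal/mol; this step is itself among the 105 steps counted.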